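Reading `C[C:6]#[N+:8][CH2-:5].COC(OC)/[CH:3]=[CH:9]\C>>COC(OC)[C@H:3]1[CH2:5][N:8]=[C:6](C)[C@H:9]1C`, two bonds have to be made, C6-C9 and C5-C3, and none has to be broken outright. C9-C3 drops to a single bond, and C6-N8 drops from a triple to a double bond. C5 is the methylene end of the molecule on the left and is joined to N8; C6, on the other side of N8, carries a methyl group. On the alkene, C3 carries the carbon with two methoxy groups and C9 carries a methyl group. The new bonds close a five-membered ring of C3, C5, N8, C6 and C9 in the product. As drawn, from left to right, this step is a 1,3-dipolar cycloaddition of a nitrile ylide to an alkene.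

Where do the structures of the path come from? The saddle point and the minima on both sides were optimised at B3LYP-D3(BJ)/def2-SVP, and every other level below is a single point on those geometries.

Two questions stay open. How high is the barrier at the level of the structures, and how far does the number differ at the other levels? The setting, unless another is named: electronic energy, B3LYP-D3(BJ)/def2-SVP, the gas phase, with a barrier measured from the separated molecules.

Take the level of the structures to begin with. The calculation gives a 2.5 kcal/mol barrier in electronic energy above the separated molecules at B3LYP-D3(BJ)/def2-SVP in the gas phase. The step as a whole has a reaction energy of -72.6 kcal/mol in electronic energy between the separate, relaxed molecules of the two sides at B3LYP-D3(BJ)/def2-SVP in the gas phase.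

Same geometries, another basis set: what does B3LYP-D3(BJ)/def2-TZVP give? On those geometries the step has a 4.7 kcal/mol barrier in electronic energy above the separated molecules at B3LYP-D3(BJ)/def2-TZVP//B3LYP-D3(BJ)/def2-SVP in the gas phase. For the step as a whole there is a reaction energy of -67.1 kcal/mol in electronic energy between the separate, relaxed molecules of the two sides at B3LYP-D3(BJ)/def2-TZVP//B3LYP-D3(BJ)/def2-SVP in the gas phase. With B3LYP-D3(BJ)/def2-SVP as the reference, B3LYP-D3(BJ)/def2-TZVP//B3LYP-D3(BJ)/def2-SVP gives a barrier, counted from the separated molecules, that is 2.2 kcal/mol higher, in electronic energy in the gas phase.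

What, then, of M06-2X/6-31G(d)? On the same geometries the step comes to a 2.8 kcal/mol barrier in electronic energy above the separated molecules at M06-2X/6-31G(d)//B3LYP-D3(BJ)/def2-SVP in the gas phase. The step as a whole stands at a reaction energy of -83.0 kcal/mol in electronic energy between the separate, relaxed molecules of the two sides at M06-2X/6-31G(d)//B3LYP-D3(BJ)/def2-SVP in the gas phase. With B3LYP-D3(BJ)/def2-SVP as the reference, M06-2X/6-31G(d)//B3LYP-D3(BJ)/def2-SVP moves the barrier, counted from the separated molecules, by no more than 0.3 kcal/mol, in electronic energy in the gas phase: the two values count as about the same.

The same question goes to M06-2X/def2-TZVP. On those geometries the answer is a 5.6 kcal/mol barrier in electronic energy above the separated molecules at M06-2X/def2-TZVP//B3LYP-D3(BJ)/def2-SVP in the gas phase. Between the two ends of the step stands a reaction energy of -75.4 kcal/mol in electronic energy between the separate, relaxed molecules of the two sides at M06-2X/def2-TZVP//B3LYP-D3(BJ)/def2-SVP in the gas phase. With B3LYP-D3(BJ)/def2-SVP as the reference, M06-2X/def2-TZVP//B3LYP-D3(BJ)/def2-SVP gives a barrier, counted from the separated molecules, that is 3.1 kcal/mol higher, in electronic energy in the gas phase.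

One level remains, PBE0-D3(BJ)/def2-TZVP: what does it give for the same two quantities? On the same geometries the step shows a 3.3 kcal/mol barrier in electronic energy above the separated molecules at PBE0-D3(BJ)/def2-TZVP//B3LYP-D3(BJ)/def2-SVP in the gas phase. Between the two ends of the step stands a reaction energy of -78.7 kcal/mol in electronic energy between the separate, relaxed molecules of the two sides at PBE0-D3(BJ)/def2-TZVP//B3LYP-D3(BJ)/def2-SVP in the gas phase. With B3LYP-D3(BJ)/def2-SVP as the reference, PBE0-D3(BJ)/def2-TZVP//B3LYP-D3(BJ)/def2-SVP moves the barrier, counted from the separated molecules, by no more than 0.8 kcal/mol, in electronic energy in the gas phase: the two values count as about the same.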